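Look at the reactant `C=C/C=C\[C@H](C)C(N)=O` with me, and then at its labelled form `C[C@H:7](C(N)=O)/[CH:6]=[CH:5]\[CH:3]=[CH2:8]`. What sits on the reacting atoms? C7 carries a methyl group, a primary amide group, the hydrogen H7 and the chain that begins at C6. The chain runs through C6, C5 and C3 to the terminal methylene carbon C8. Now read the product, `C/[C:7](C(N)=O)=[CH:6]\[CH:5]=[CH:3]/[CH3:8]`. H7 has left C7 and stands on C8. In bond terms, H7-C7 breaks and H7-C8 forms. C7-C6 rises to a double bond, and C5-C3 rises to a double bond. C6-C5 drops to a single bond, and C3-C8 drops to a single bond. In the saddle point that was located, the amide carbonyl group is s-trans to the forming C7-C6 double bond.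

How high is the barrier of this hydrogen shift? And which number do you mean when you say "the barrier"? You need a convention before any figure: energies are given in electronic energy at ωB97M-V/def2-TZVP//B3LYP-D3(BJ)/def2-SVP in the gas phase, unless something else is named, and a barrier is counted from the reactant at its lowest located minimum. For this saddle point the calculation finds a barrier in electronic energy above the reactant at its lowest located minimum at ωB97M-V/def2-TZVP//B3LYP-D3(BJ)/def2-SVP in the gas phase that comes to 38.4 kcal/mol.

What happens when you change the kind of energy? Start with the zero-point energy: going from electronic energy to electronic energy with zero-point energy at B3LYP-D3(BJ)/def2-SVP in the gas phase lowers the barrier, counted from the reactant at its lowest located minimum, by 2.9 kcal/mol. Next comes the enthalpy, where you get a barrier in enthalpy above the reactant at its lowest located minimum at ωB97M-V/def2-TZVP//B3LYP-D3(BJ)/def2-SVP in the gas phase that comes to 34.8 kcal/mol. The free energy of activation is the free energy of the transition state minus that of the reactant, thermal and entropic terms included. Computed in that way, the step has a barrier in free energy (harmonic, 1 atm) above the reactant at its lowest located minimum at ωB97M-V/def2-TZVP//B3LYP-D3(BJ)/def2-SVP in the gas phase that comes to 37.3 kcal/mol. Treat the low modes differently and you read a barrier in free energy (low modes after Grimme, 1 atm) above the reactant at its lowest located minimum at ωB97M-V/def2-TZVP//B3LYP-D3(BJ)/def2-SVP in the gas phase that comes to 36.5 kcal/mol. Does the standard state matter for you here? With the other standard state the result is a barrier in free energy (harmonic, 1 M) above the reactant at its lowest located minimum at ωB97M-V/def2-TZVP//B3LYP-D3(BJ)/def2-SVP in the gas phase that comes to 37.3 kcal/mol.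

Now keep the geometries and change the level of theory. Side by side, with the saddle point and the minima on both sides kept as optimised at B3LYP-D3(BJ)/def2-SVP, the barrier in electronic energy above the reactant at its lowest located minimum in the gas phase comes to 34.6 kcal/mol at B3LYP-D3(BJ)/def2-SVP, 35.6 kcal/mol at B3LYP-D3(BJ)/6-31G(d), 36.2 kcal/mol at B3LYP-D3(BJ)/def2-TZVP, 32.6 kcal/mol at PBE0-D3(BJ)/def2-SVP and 38.4 kcal/mol at ωB97M-V/def2-TZVP. Two of these can be quoted as shifts. For the basis set, set against B3LYP-D3(BJ)/def2-SVP, B3LYP-D3(BJ)/def2-TZVP//B3LYP-D3(BJ)/def2-SVP raises the barrier, counted from the reactant at its lowest located minimum, by 1.6 kcal/mol, both in electronic energy in the gas phase. For the other functional, set against B3LYP-D3(BJ)/def2-SVP, PBE0-D3(BJ)/def2-SVP//B3LYP-D3(BJ)/def2-SVP lowers the barrier, counted from the reactant at its lowest located minimum, by 2.0 kcal/mol, both in electronic energy in the gas phase.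

What does a surrounding medium do to the number? For acetonitrile, going from the gas phase to the SMD (solvation model based on density) continuum model of acetonitrile at B3LYP-D3(BJ)/def2-SVP, in electronic energy, moves the barrier, counted from the reactant at its lowest located minimum, by 0.3 kcal/mol, which counts as about the same. For toluene, going from the gas phase to the SMD (solvation model based on density) continuum model of toluene at B3LYP-D3(BJ)/def2-SVP, in electronic energy, moves the barrier, counted from the reactant at its lowest located minimum, by 0.3 kcal/mol, which counts as about the same.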